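Start with the groups that sit at the reacting atoms, as drawn here: `[CH:9]#[N+:6][NH-:2].CN(C)C(=O)[C:4](C)=[CH2:1]>>CN(C)C(=O)[C@:4]1(C)[CH:9]=[N:6][NH:2][CH2:1]1`. The step drawn here, read from left to right, is a 1,3-dipolar cycloaddition of a nitrile imine to an alkene. What do you find on the nitrile imine? Its three heavy atoms form a chain. C9 carries one hydrogen and is joined to N6 by a triple bond. N6 carries the formal positive charge and no hydrogen, while N2 carries the formal negative charge and one hydrogen. You see no further substituent on either end of this chain.

Now the alkene. Its double bond runs between C1 and C4. C1 is a methylene end, with two hydrogens and no other group. C4 carries a methyl group and the dimethylamide group, whose carbonyl carbon is bonded directly to C4, and the amide nitrogen holds two methyl groups of its own. You therefore have one alkene carbon with two hydrogens and one with none.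

Which ends meet? The labels tell you. Two bonds form: C9-C4 joins the carbon end of the nitrile imine to the alkene carbon that carries the amide, and N2-C1 joins the nitrogen end to the methylene end. What becomes of the multiple bonds? C4-C1 drops to a single bond, and C9-N6 drops to a double bond.

What is new in the product? A five-membered ring runs through C4, C9, N6, N2 and C1. Neither nitrogen carries a formal charge now, and N2 still holds its hydrogen. C4 now bears four carbon groups, namely its methyl group, the amide carbonyl, C9 and C1, and it is drawn as a stereocentre.

Counted from the separated molecules: electronic energies, gas phase, geometries from B3LYP-D3(BJ)/def2-SVP throughout. This step's barrier is 12.1 kcal/mol at B3LYP/def2-SVP and 4.4 kcal/mol at B3LYP-D3(BJ)/def2-SVP: it moves by -7.7 kcal/mol. The class's own record, 173 steps computed alike: a median move of -6.6 kcal/mol, eight of ten from -7.9 kcal/mol to -5.7 kcal/mol: this step lies inside that span. Add the class's median to a barrier at B3LYP/def2-SVP: in eight of ten or more of these steps the sum lay within 1.3 kcal/mol of the barrier at B3LYP-D3(BJ)/def2-SVP; on a next step of the class allow for as much. On this step itself 12.1 kcal/mol with the median added gives 5.5 kcal/mol, 1.1 kcal/mol from the 4.4 kcal/mol at B3LYP-D3(BJ)/def2-SVP: within that allowance.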